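How close can a forecast come to the barrier and the bond lengths of this step, working from the structures alone?

Let us begin with what the forecaster could see: the drawn reaction, `[C@H]1(c2cccnc2)CCCC[N:4]1CC#CCCOCCC#N.[CH3:7][Br:9]>>N#CCCOCCC#CC[N@@+:4]1([CH3:7])CCCC[C@@H]1c1cccnc1.[Br-:9]`, with its labels, and nothing of the calculation's numbers. N4-C7 forms and C7-Br9 breaks. The substrate holds a six-membered ring with one nitrogen atom in it. In the product N4 carries four carbons and a positive formal charge, and bromide stands apart as an anion. In kind, the step is a halide displacement at carbon by a tertiary amine.

From there the forecaster had to reason. The forecaster reasoned that neutral partners give two ions here and that separating those charges costs energy. It expected relief only from the attraction within the new ion pair and from the polarizability of the large substrate. The forecaster judged the methyl carbon an open target and bromide a good leaving group; it reasoned that both would help to keep the barrier down. The forecaster thought N4 a less favourable nucleophile because the pyridyl-bearing ring carbon beside it would hamper attack. It reasoned that the propargylic methylene and the pyridyl ring would also draw some electron density away from N4. The forecaster concluded with one figure for the barrier from that balance. The forecaster expected C7-Br9 to stretch clearly past its normal length at the transition state. It expected N4-C7 to stay clearly longer than a finished ammonium bond, and it reasoned that the same neighbours would keep that bond from closing further.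

Now we can open the calculation. The energies and coordinates come from the neural network potential OrbMol v2. A word on the energy that comes next: gas-phase free energy (Grimme's treatment of low modes, 1 atm and 298 K) is meant, counted from the complex of both partners, except where stated. For this step the calculation gives a 25.7 kcal/mol barrier. The blind forecast of 23.0 kcal/mol for the barrier lay 2.7 kcal/mol too low. The path began from a single starting conformer.

Let us turn to the two changing bonds. GFN2-xTB provided the Wiberg bond orders and the charges. The transition state has an N4-C7 bond order of 0.32 at the saddle point and a C7-Br9 bond order of 0.61.

What about the lengths? On the bromine side, the reactant has C7-Br9 of length 1.94 Å at the reactant end of the path, and the transition state shows C7-Br9 of length 2.42 Å in the transition structure. The guess of 2.47 Å for C7-Br9 came out 0.05 Å too long.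

On the nitrogen side, the product has N4-C7 of length 1.50 Å at the product end of the path, and the optimised transition state has N4-C7 measuring 2.06 Å at the saddle. The guess of 2.03 Å for N4-C7 came out 0.03 Å too short. The potential stands in for ωB97M-V/def2-TZVPD.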